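`[CH3:4][OH:6].COC(OC)C(C)(C)[CH:5]=[O:2]>>[CH2:4]=[O:6].COC(OC)C(C)(C)[CH2:5][OH:2]`

`[CH3:4][OH:6].CC(C)(c1ccccn1)[CH:5]=[O:2]>>[CH2:4]=[O:6].CC(C)(c1ccccn1)[CH2:5][OH:2]`

One class holds both reactions shown: taken from left to right as drawn, either one is an uncatalysed transfer of two hydrogens from an alcohol to a carbonyl group.

The single change between the two structures is one substituent: the dimethoxymethyl member bears a dimethoxymethyl group where the 2-pyridyl member bears a 2-pyridyl ring. On the left-hand side of each reaction stand methanol and an aldehyde, whose carbonyl carbon C5 is joined to a quaternary carbon holding two methyl groups and the varied group. On the right-hand side stand formaldehyde and the primary alcohol with the same carbon skeleton. The bond changes are the same in both members. The right-hand side has the H4-C5 and H6-O2 bonds, which the left-hand side lacks, and the H4-C4 and O6-H6 bonds of methanol are gone. C4-O6 rises to a double bond, and C5-O2 drops to a single bond. The varied group stands on no atom whose bonds change. On both sides it is attached to the quaternary carbon next to C5, and that carbon lies between it and C5. The dimethoxymethyl group is attached through its central carbon, which bears the two methoxy groups; the 2-pyridyl ring is attached through the ring carbon adjacent to the ring nitrogen.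

Both reaction energies are defined alike: the difference between the separate, relaxed molecules of the two sides, with the left-hand side subtracted; lower means more negative or less positive, and a lower member is named only where the two differ by more than 1.0 kcal/mol; the four reaction energies are computed at B3LYP-D3(BJ)/def2-SVP for the gas phase; neither kind of energy has structures of its own: structures and harmonic frequencies are those of B3LYP-D3(BJ)/def2-SVP; each free energy is that of ideal gases at 1 atm and 298.15 K. In electronic energy the reaction energy of the dimethoxymethyl member is 1.2 kcal/mol and that of the 2-pyridyl member 0.4 kcal/mol; with a difference of 0.8 kcal/mol no lower member is named. Taken in free energy, the reaction energy is 3.7 kcal/mol in the dimethoxymethyl member's case and 1.9 kcal/mol in the 2-pyridyl member's; the difference comes to 1.8 kcal/mol, and the lower value belongs to the 2-pyridyl member. The difference, the 2-pyridyl member's reaction energy less the dimethoxymethyl member's, is what a formal exchange would cost or give: the 2-pyridyl member's reaction forwards together with the dimethoxymethyl member's backwards. The dimethoxymethyl member's reaction energy shifts by +2.5 kcal/mol between electronic energy and free energy; the 2-pyridyl member's shifts by +1.5 kcal/mol; the difference reads -0.8 kcal/mol in electronic energy and -1.8 kcal/mol in free energy and so changes by 1.0 kcal/mol. The count for this class covers 242 pairs built from 215 reactions: 0.4 kcal/mol is the median size of a difference's change, 0.9 kcal/mol that of a reaction energy's shift; in eight pairs out of ten the change is 0.9 kcal/mol or less; of 153 pairs with a lower member in electronic energy, that member is still the lower in free energy in 142, the other one in none, and the call is too close in 11; this pair is one of the pairs counted for the class. If a further pair from the class is to be judged, carry the difference in electronic energy over unchanged; eight times out of ten the difference in free energy lies within 0.9 kcal/mol of that; the lower member stays the lower in 142 of 153 pairs that can be ranked; one reaction energy alone shifts by 0.9 kcal/mol in the median, at least double the 0.4 kcal/mol of a difference; the accuracy of the harmonic treatment is not what these counts test. Held against that rule, this pair's difference changes by 1.0 kcal/mol, outside the rule's 0.9 kcal/mol; the call is too close in electronic energy; in free energy the lower reaction energy belongs to the 2-pyridyl member.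

How often such an estimate holds was counted on some computed cases of the class; for further cases it may hold less often.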